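Look at the two structures with me, and begin where the forecaster began. The forecaster thought first of a ring that would give up its stabilised pi system as it closes on itself. You can read the bare facts off the drawings. The reactant `C[c:4]1[c:5](N)o[cH:2][c:9]1O` is a five-membered ring with one oxygen, and C5 and C2 are the two carbons that flank that oxygen. C5 carries the amino group, C4 the methyl group, C9 the hydroxy group. In the product `C[C:4]1=[C:9](O)[C@H:2]2O[C@:5]21N` the bond C5-C2 forms, so a three-membered ring with the oxygen stands fused to a four-membered carbon ring.

What did the forecaster make of this? The forecaster reasoned that the product would lie at a great height above the reactant. It reasoned that the stabilisation of the starting ring would be given up entirely, and that the two small fused rings should cost energy on top of it. From a climb of that kind the forecaster inferred that the transition state should lie toward the product side. The forecaster pictured C5 and C2 as already drawn together there, so the new bond was expected to be shortened against the spacing across the starting ring. On the barrier, the forecaster argued that the amino and hydroxy groups would ease the climb somewhat, and that the amino group should steady the developing cation-like character at C5. The barrier was still expected to be very high.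

Now to the calculation, geometry to begin with. How close have the two carbons come at the saddle point? The optimised structure has C5-C2 measuring 1.82 Å at the transition state, and the forecast of 2.02 Å for C5-C2 was 0.20 Å too long. For scale, the closed bond ends as C5-C2 measuring 1.47 Å at the product end of the path. The saddle point itself carries a single imaginary frequency of 524i cm-1.

How far along is the bond by another yardstick? A word on definitions: the charges are IAO charges and the bond orders are of Wiberg's kind, in the IAO basis, at B3LYP-D3(BJ)/def2-SVP. By that count the computed structure shows C5-C2 with a bond order of 0.48 at the transition state, and C5-C2 stands at 47% of its change in bond order. The ring bonds around it stand as C5-C4 with a bond order of 0.96, C9-C4 with a bond order of 1.63 and C9-C2 with a bond order of 1.02. Where does that place the saddle point along the path? The blind forecast that the transition state would be late does not hold: this is a central transition state.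

The height is left, and you need the convention for it: energies are given in electronic energy at M06-2X/def2-TZVP//B3LYP-D3(BJ)/def2-SVP in the gas phase, unless something else is named, and a barrier is counted from the minimum at the reactant end of the path. Between its two ends the step has a reaction energy of 59.1 kcal/mol in electronic energy between the minima at the two ends of the path at M06-2X/def2-TZVP//B3LYP-D3(BJ)/def2-SVP in the gas phase. How high is the top? The calculation finds a barrier of 75.7 kcal/mol in electronic energy above the minimum at the reactant end of the path at M06-2X/def2-TZVP//B3LYP-D3(BJ)/def2-SVP in the gas phase. Against that figure, the blind forecast of 65.0 kcal/mol for the barrier in electronic energy above the minimum at the reactant end of the path at M06-2X/def2-TZVP//B3LYP-D3(BJ)/def2-SVP in the gas phase was 10.7 kcal/mol too low.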